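Begin with the rings. In `O=C(O)Cc1ccc2oc(-c3c[cH:6][c:2]([NH:3][C:7](=[O:4])/[CH:5]=[CH:1]/c4ccc(Br)cc4)cc3F)nc2c1`, molecule A, a benzoxazole carries a carboxylic acid on a methylene arm at its benzene part, and its oxazole carbon is bonded directly to a fluorobenzene ring. Opposite that link, the ring holds the amide nitrogen N3 at C2, and past the carbonyl carbon C7 an alkene, C5 to C1, leads to a bromobenzene ring. In `COc1ccc(-c2cs[c:11]([NH:13][C:15](=[O:9])[CH2:12]Sc3nc(-c4ccc(Br)cc4)c(-c4ccc(Br)cc4)n[n:14]3)n2)cc1`, molecule B, a thiazole carries a methoxyphenyl group and, at C11, the amide nitrogen N13. Past the carbonyl carbon C15, the methylene C12 leads through sulfur to a triazine bearing a pair of bromophenyl groups.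

You asked what each amide pays to turn about its axis. The source is the neural network potential OrbMol v2. At the moving part the drawings are alike: a carbonyl carbon is bonded to a nitrogen that bears a hydrogen and an aromatic ring carbon. The step, each time, is a rotation about the carbon-nitrogen bond of an N-aryl amide. They differ in the neighbours: C7 holds an alkene carbon and N3 sits on a benzene ring, whereas C15 holds a methylene and N13 sits on a thiazole, with the triazine nitrogen N14 at the end of the chain as a partner for H13. The scale is gas-phase electronic energy, and a barrier counts from the starting form.

The amide on the fluorobenzene ring pays a climb of 15.0 kcal/mol to the saddle point for molecule A, alongside a barrier of 11.7 kcal/mol for the way back of molecule A. Each barrier comes from one starting conformer only. The second minimum of molecule A sits 3.3 kcal/mol above the first. The side of O4 of molecule A is held by C2 at the outset and by H3 at the finish. At the top the torsion O4-C7-N3-H3 of molecule A comes to 71°; it is about 180° at the outset and about 10° at the finish. At the top both groups on N3 of molecule A lean toward O4, one on each face of the carbonyl plane. At the top C7-N3 of molecule A comes to 1.45 Å; it is 1.38 Å at the outset and 1.38 Å at the finish. At the outset the angle sum at N3 of molecule A is 360°, at the top about 345°, at the finish 360°. The twist about C2-N3 (zero when flat) of molecule A goes from about 0° at the outset to about 25° at the top and to about 30° at the finish.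

The thiazole amide needs a climb of 21.6 kcal/mol to the saddle point for molecule B, with a return barrier of molecule B of 18.6 kcal/mol behind it. Counted from the start, the final form of molecule B is 3.0 kcal/mol higher. The side of O9 of molecule B is held by C11 at the outset and by H13 at the finish. The dihedral angle O9-C15-N13-H13 of molecule B moves from about -175° through 56° at the top to about 10°. At the top C11 and H13 of molecule B straddle the carbonyl plane and lean toward O9. At the outset C15-N13 of molecule B is 1.36 Å, at the top 1.45 Å, at the finish 1.38 Å. At the outset the angle sum at N13 of molecule B is 359°, at the top about 340°, at the finish 357°. Now the triazine nitrogen earns its mention. At the outset the contact H13···N14 of molecule B is 2.0 Å, at the top 3.5 Å, at the finish 3.7 Å. A turn about C11-N13 of molecule B comes with the motion, and C15-C12 of molecule B turns as well on the way. In each molecule one way over the top was computed, and more may exist.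

Set the climbs side by side now. Molecule A passes over a barrier 6.6 kcal/mol lower than that of molecule B. Recall the alkene carbon against the methylene, and the contact to N14 that belongs to molecule B alone. These are different molecules, so a gap in barrier need not come from the axis alone. One line of provenance finishes the answer. The potential was trained on ωB97M-V/def2-TZVPD.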